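Question: for the reaction `C[c:6]1[n:2][cH:7][cH:1][n:10][n:5]1.C1CC1[CH:3]=[CH2:11]>>C[C@@:6]12[N:2]=[CH:7][C@@H:1]([N:10]=[N:5]1)[C@@H:3](C1CC1)[CH2:11]2`, which bonds change, and what barrier does the step carry?

The triazine ring carries a methyl group on C6, and C6 stands between two nitrogen atoms, N2 and N5. Opposite C6 in the ring lies C1, which bears a hydrogen and stands between N10 and C7; C7 bears a hydrogen as well. The ring thus holds three nitrogen and three carbon atoms, with N5 and N10 adjacent. The alkene has two unlike ends: C3 bears the cyclopropyl group and a hydrogen, and C11 is a methylene end.

The product shows where these ends go. C6-C11 forms and C1-C3 forms, so the methylene end is bonded to the ring carbon with the methyl group, and the end with the cyclopropyl group is bonded to the ring carbon with the hydrogen. Two bonds form, and C6 and C1 become bridgeheads joined by three two-atom bridges: N2 and C7, N5 and N10, C11 and C3. Nothing leaves in this step: N5 and N10 both stay in the bicyclic product. C6 ends with four bonds, to the methyl group, N2, N5 and C11. What remains to settle is the barrier of this one step.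

No structure was relaxed in a solvent: each number there rests on single points at the gas-phase geometries and is set against the gas phase; energies are electronic, at B3LYP-D3(BJ)/def2-SVP, the barrier counted from the complex of the two partners; 0.5 kcal/mol or less counts as about the same.

In the calculation, the step from the two partners to the bicyclic product carries a barrier of 22.6 kcal/mol in the gas phase.

For acetonitrile, the conductor-like model lowers the barrier by 0.8 kcal/mol; SMD lowers it by 0.1 kcal/mol: the second counts as about the same as in the gas phase.

The cyclopropyl group stands on C3 on both sides of the arrow.

For toluene, the conductor-like model lowers the barrier by 0.4 kcal/mol; SMD raises it by 0.6 kcal/mol: the first counts as about the same as in the gas phase.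

Between the two solvents in the conductor-like model the barrier differs by 0.4 kcal/mol, which counts as about the same.

Charges are IAO charges.

The labelled atoms are the ring atoms C6, N2, C7, C1, N10 and N5 of the triazine and the alkene carbons C3 and C11; at them C6-C11 and C1-C3 form, N5-N10 and N2-C7 each rises to a double bond, and C6-N5, N10-C1, C6-N2, C7-C1 and C11-C3 each drops to a single bond.

At the transition state the labelled atoms bear about as much charge, signs aside, as at the reactant end of the path.

Of every 100 steps computed alike whose labelled atoms bear about as much charge, signs aside, at the transition state, acetonitrile in the conductor-like model lowers the barrier in 51, leaves it about the same in 33 and raises it in 16: this step is one of the 51 with the lower barrier; in SMD acetonitrile leaves this step's barrier about the same.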